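What happens to this ring as the step runs, and what does its barrier come to?

The bonds change in the six-membered ring on the left of `C[Si](C)(C)C[C@@H:3]1[CH:5]=[CH:9][CH2:8][O:6][S@@:2]1=O>>C[Si](C)(C)C/[CH:3]=[CH:5]/[CH:9]=[CH2:8].O=[S:2]=[O:6]`. As drawn, from left to right, this step is a retro-hetero-Diels-Alder loss of sulfur dioxide from a sultine to a diene. Read from the sulfur, the ring runs S2, C3, C5, C9, C8, O6 and back to S2. S2 carries a doubly bonded oxygen outside the ring and single bonds to C3 and O6. C3 bears one hydrogen and the trimethylsilylmethyl group. C5 and C9 each bear one hydrogen and share the carbon-carbon double bond of the ring, and C8 is a methylene carbon bonded to O6. Two bonds break: C3-S2 and C8-O6. C5-C9 drops to a single bond. C3-C5 rises to a double bond, C9-C8 rises to a double bond, and O6-S2 rises to a double bond. The new molecules are an open-chain diene, with C8 as its methylene end and the group on C3 trans to C9, and sulfur dioxide, in which S2 bears O6 and the other oxygen.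

B3LYP-D3(BJ)/def2-SVP, gas phase, for energies, geometries and harmonic frequencies alike; in this class one molecule passes through the saddle point, and both barriers count from the reactant at its lowest located minimum. At absolute zero the vibrations still hold energy, the zero-point energy; its change up to the saddle point corrects the electronic barrier. -1.7 kcal/mol: that is the correction of this step, whose barrier is 19.8 kcal/mol in electronic energy and 18.1 kcal/mol with zero-point energy. 324 steps counted for the class: a median correction of -1.7 kcal/mol, four in five between -1.9 kcal/mol and -1.5 kcal/mol; this step's correction lies inside that range. For a further step of the class: its electronic barrier less 1.7 kcal/mol, margin 0.2 kcal/mol: enough in at least four of five counted steps. Applied here the rule yields 18.1 kcal/mol, the calculation 18.1 kcal/mol; that leaves 0.0 kcal/mol, which is inside the margin.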